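The partner on the left carries an ester group and a methyl group on its reacting atoms, and the partner on the right carries a methylsulfonyl group on its reacting carbon. The reaction as drawn is `CCOC(=O)[C:2]#[N+:9][N-:4]C.CS(=O)(=O)[C:7]#[N:5]>>CCOC(=O)[c:2]1[n:9][n:4](C)[c:7](S(C)(=O)=O)[n:5]1`. The step drawn here, read from left to right, is a 1,3-dipolar cycloaddition of a nitrile imine to a cyano group.

The partner on the left is a chain of three atoms, C2, N9 and N4. C2 is the end of the chain that bears the ethyl ester group, and N4 is the end that bears the methyl group. N9, the middle atom, carries the formal positive charge and no substituent, while N4 carries the formal negative charge. C2-N9 is drawn as a triple bond. The partner on the right is a cyano group with the methylsulfonyl group on its carbon: C7 bears the sulfur, N5 bears nothing, and N5-C7 is also drawn as a triple bond. On the right of the arrow, one five-membered ring carries all three groups, and the formal charges are gone. Reading the atoms around that ring gives the two new bonds: C2-N5 forms and N4-C7 forms. N9 stays bonded to C2 and to N4, and N5 stays bonded to C7.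

What remains is to follow the path from the reactant end. In what follows, energies are given in electronic energy at B3LYP-D3(BJ)/def2-SVP in the gas phase and a barrier is counted from the complex of the two partners, unless something else is named. In the same way, the bond orders are of Wiberg's kind, in the IAO basis. The two distances to watch are C2-N5 and N4-C7. 3% into the stretch of the path in which the bonds change, the electronic energy at B3LYP-D3(BJ)/def2-SVP in the gas phase stands at 3.4 kcal/mol above the complex of the two partners; C2-N5 is 2.63 Å long (bond order 0.07), N4-C7 is 2.37 Å long (0.12).

Where does the transition state lie? In the calculation, the transition state lies at 28% of the stretch of the path in which the bonds change. How far have the two forming bonds come at that point? Early or late is judged here by the bond orders: on average the two forming bonds have come 15% of their way at the transition state (early under 40%, late over 60%), which makes it early; the place on the way, in per cent of the stretch, is a second measure. How high does the transition state stand? The computed climb to it comes to a barrier of 4.9 kcal/mol in electronic energy above the complex of the two partners at B3LYP-D3(BJ)/def2-SVP in the gas phase. A second computed value stands right beside it: a barrier of 7.2 kcal/mol in electronic energy above the complex of the two partners at ωB97M-V/def2-TZVP//B3LYP-D3(BJ)/def2-SVP in the gas phase.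

Along the path the bonds change in one stage. C2-N5 and N4-C7 are again the two bonds to read. 98% into the stretch of the path in which the bonds change, the electronic energy at B3LYP-D3(BJ)/def2-SVP in the gas phase stands at 62.2 kcal/mol below the complex of the two partners; C2-N5 is 1.48 Å long (bond order 1.19), N4-C7 is 1.40 Å long (1.20). From the point at 98% of that stretch the energy has 23.0 kcal/mol yet to fall to the minimum at the product end of the path. The calculation arrives at a -85.2 kcal/mol reaction energy in electronic energy between the minima at the two ends of the path at B3LYP-D3(BJ)/def2-SVP in the gas phase.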